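At the reactant end of the path, before any bond has started to change, the step is drawn as `CC(=O)[N-:4]/[N+:6](C)=[N:5]/C(F)F.FC(F)(F)[C:7]#[CH:9]>>CC(=O)[N:4]1[N:6](C)[N:5](C(F)F)[C:7](C(F)(F)F)=[CH:9]1`.

The step drawn here, read from left to right, is a 1,3-dipolar cycloaddition of an azimine to an alkyne.

What are the two molecules? The azimine is `CC(=O)[N-:4]/[N+:6](C)=[N:5]/C(F)F`, a chain of three nitrogens, N4, N6 and N5. N4 carries the formal negative charge and N6 the formal positive charge. N6 is joined to N4 by a single bond and to N5 by a double bond. The alkyne is `FC(F)(F)[C:7]#[CH:9]`, with a triple bond between C7 and C9.

What sits on the reacting atoms? N4 bears an acetyl group, so a carbonyl carbon stands next to the negatively charged nitrogen. N6, the middle atom of the chain, bears a methyl group. N5 bears a difluoromethyl group, whose carbon holds two fluorines and one hydrogen. C7 bears a trifluoromethyl group, whose carbon holds three fluorines. C9 bears one hydrogen, the terminal hydrogen of the alkyne.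

Which bonds change? The two ends of the azimine meet the two carbons of the alkyne, N5 at C7 and N4 at C9. N5-C7 forms, and N4-C9 forms: two new bonds, each from a nitrogen to a carbon. No bond breaks. N5-N6 drops to a single bond, and C7-C9 drops to a double bond. N4 stays attached to N6. The bonds inside the acetyl, methyl, difluoromethyl and trifluoromethyl groups are drawn the same on both sides.

What stands at the far end? The product is `CC(=O)[N:4]1[N:6](C)[N:5](C(F)F)[C:7](C(F)(F)F)=[CH:9]1`, a closed ring that runs from N4 through N6, N5, C7 and C9 and back to N4. As drawn, it has no formal charges. Each group keeps its place: the acetyl group on N4, the methyl group on N6, the difluoromethyl group on N5, the trifluoromethyl group on C7 and the hydrogen on C9.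

What do the reacting atoms form between these two ends? At the saddle point they form a ring of five atoms.

A bond's progress is the share made of its change in Wiberg bond order from end to end of the path; the energies, electronic, in the gas phase, at B3LYP-D3(BJ)/def2-SVP, count from the complex of the two partners. 10.9 kcal/mol up to the saddle point, -65.1 kcal/mol from end to end of the path. At the saddle point N5-C7 measures 2.26 Å (bond order 0.26) and N4-C9 measures 2.09 Å (bond order 0.34).

28%: so far, on the mean, the two forming bonds have come at the saddle point; over 158 steps of the class, computed alike, the median is 30%, and the middle eight tenths run from 28% to 32%: this step lies at the lower edge of that span, within a point of its end. Up to a reaction energy of -51.5 kcal/mol, their median, these steps make up the more downhill half, with saddle points at a median of 29%; the other half at 30%: within a point of each other: in this class the two halves do not part; this step is of the more downhill half. Three classes computed alike, in the order of their median reaction energies, each with that median and with the median of how far the bonds have come at its saddle points: this step's class, 158 steps: -51.5 kcal/mol, 30%; a transfer of two hydrogens from formic acid to an imine, drawn as one step, 37 steps: -17.3 kcal/mol, 50%; a [2+2] cycloreversion of a cyclobutanone to a ketene and an alkene, 32 steps: +22.7 kcal/mol, 52%. On a next step of this step's class allow for 2 points to either side of the class's median: eight of ten or more of its steps lie within that.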